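A: `[H]/N=[C:5](/C)[CH2:7][N:6]=[CH2:4]>>[H]/N=[C:5](/C)[N+:6]([CH2-:4])=[CH2:7]`. In the reactant C5 is an imine carbon: it is doubly bonded to a nitrogen that carries one hydrogen, and it holds a methyl group and the methylene C7. C7 is the saturated link between C5 and N6. N6 is the nitrogen of another imine, and C4 is the terminal methylene doubly bonded to it.

B: Say what N6 holds on the product side.

A: Three carbons. N6 is bonded to C5, to C4 and to C7, and it carries a formal positive charge. C4 is drawn as a methylene with a formal negative charge, singly bonded to N6. C7 is now the terminal methylene of the double bond to N6. C5 keeps its methyl group and its imine nitrogen.

B: Then list the bonds around C5.

A: C5-N6 forms and C5-C7 breaks. C4-N6 drops to a single bond, and C7-N6 rises to a double bond. The carbon C5, with everything it bears, moves from C7 to N6. At the saddle point C5, C7 and N6 form a ring of three, and C4 lies outside it. The chain ends branched at N6, with two formal charges drawn that the reactant lacks.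

B: The methyl group and the nitrogen-hydrogen bond on the imine stay untouched.

A: `O[C@H:2]1C[C@H:3]2[O:1][C@@H:8]12>>O[C:2](C[CH:3]=[O:1])=[CH2:8]`. The reactant has two fused rings, a carbon ring of four members and an epoxide ring of three. C2 is a ring carbon bearing a hydroxyl group and the hydrogen H2. C3 and C8 are the two carbons that both rings share, and O1 is the epoxide oxygen bridging them. An unlabelled methylene joins C2 to C3, and C8 is bonded to C2.

B: Follow H2.

A: C2-H2 breaks and C8-H2 forms: the hydrogen passes from one carbon to its neighbour. C3-C8 breaks and O1-C8 breaks, which opens both rings. C2-C8 rises to a double bond, and C3-O1 rises to a double bond.

B: Describe the groups at C3 and C8 at the end.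

A: C3 and O1 make an aldehyde group. C8 is a terminal methylene, one of whose hydrogens is H2, doubly bonded to C2, and C2 still bears the hydroxyl group: an enol. The unlabelled methylene links the enol carbon C2 to the aldehyde carbon C3. The product is an open chain.

B: Compare the hydroxyl compound with the imine.

A: Alike: each moves something from one atom to the atom next to it, and each ends with double bonds in new places. Different: the first reaction has nitrogen and no oxygen, starts as an open chain and stays one, and draws formal charges in its product; the second has oxygen and no nitrogen, starts bicyclic, ends acyclic and draws no charge. What migrates is a carbon with its substituents in the first reaction and a hydrogen in the second. One bond breaks in the first reaction and three in the second; one forms in each.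

B: The hydrogens deserve a look: H2 is the one that changes partners.

A: Read off the lists of changing bonds, one or more of the bonds that form or break in the second reaction end at a hydrogen atom, in the first reaction none does; both start from one molecule and end as one.

B: The methyl group and the hydroxyl group keep their bonds throughout; name the method next.

A: All barriers here stand at ωB97M-V/def2-TZVP on geometries from B3LYP-D3(BJ)/def2-SVP in the gas phase; each barrier is counted from the minimum at the reactant end of the path. Zero-point and thermal terms come from a frequency calculation at B3LYP-D3(BJ)/def2-SVP, at 298.15 K. For the first reaction, in kcal/mol: 68.5 in electronic energy, 66.1 with zero-point energy, 65.9 as an enthalpy, 66.9 as a free energy (harmonic, 1 atm), 66.5 as a free energy (low modes after Grimme, 1 M). The second reaction's barrier in kcal/mol: electronic energy 63.7; with zero-point energy 59.2; enthalpy 59.3; free energy (harmonic, 1 atm) 59.1; free energy (low modes after Grimme, 1 M) 59.1. From 1 atm to 1 M neither free-energy barrier moves: in each reaction one species becomes one saddle point. The low modes' treatment after Grimme moves the first reaction's barrier by -0.4 and the second's by 0.0 kcal/mol in the last step, apart from the standard state.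

B: Put the imine carbon's move next to the epoxide's opening.

A: Setting the carbon shift to nitrogen beside the opening of the two rings, the calculation finds that the first reaction's barrier is the higher in both: by 4.8 kcal/mol in electronic energy and by 7.4 kcal/mol in free energy (low modes after Grimme, 1 M), a gap wider by 2.6 kcal/mol.

B: Place each among reactions of its own kind, the ring of three and the hydrogen transfer from carbon to carbon.

A: For the migration through the ring of three, -2.4 kcal/mol is the first reaction's zero-point step; the 665 reactions from one molecule with no hydrogen among the atoms whose bonds form or break, whose changing bonds close a ring of three, have a median of -1.8, with the first tenth at -2.6 and the last at -1.0 kcal/mol: it lies between the two tenths. Where the hydrogen passes from one carbon to its neighbour, the second reaction's zero-point step, -4.5 kcal/mol, lies between the first and the last tenth of the 830 reactions from one molecule, where a hydrogen goes from carbon to carbon: median -3.7, first and last tenth -5.2 and -2.7 kcal/mol.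

B: Now the bonds to hydrogen, the nitrogen-hydrogen and oxygen-hydrogen bonds included.

A: Side by side, computed for the imine and for the epoxide, zero-point energy shifts the second reaction's barrier by -4.5 and the first reaction's by -2.4 kcal/mol; 2.1 kcal/mol lies between the two steps, and the lower one is the second reaction's. Bonds to hydrogen can be counted off the two reactant drawings, and in the computed spectra above 2,500 cm-1 the first reaction has eight modes in the reactant and eight at the saddle point, the second six and five; in both the first count equals the number of bonds to hydrogen atoms. C2-H2 breaks and C8-H2 forms in the ring-opening reaction; the modes above 2,500 cm-1 move the first reaction's barrier by +1.0 and the second's by -4.8 kcal/mol: the second reaction's part is the lower by 5.8 kcal/mol; all other modes together move the first's by -3.4 and the second's by +0.3 kcal/mol. The zero-point step is the lower where a hydrogen is among the atoms whose bonds form or break, as in 79 of 100 pairs of this kind. The modes above 2,500 cm-1 are the stretches of the bonds to hydrogen; in the second reaction the hydrogen whose bond breaks has no such stretch at the saddle point, and that stretch's zero-point energy comes off the barrier.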